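`[CH:6]#[N+:4][S-:9].C[C:1](C)=[CH:2]c1ccccc1F>>C[C:1]1(C)[CH:6]=[N:4][S:9][C@@H:2]1c1ccccc1F`

`[CH:6]#[N+:4][S-:9].C[C:1](C)=[CH:2]c1c(F)c(F)c(F)c(F)c1F>>C[C:1]1(C)[CH:6]=[N:4][S:9][C@@H:2]1c1c(F)c(F)c(F)c(F)c1F`

Taken from left to right as drawn, the one reaction is a 1,3-dipolar cycloaddition of a nitrile sulfide to an alkene and so is the other.

The single change between the two structures is the aryl group on C2: a 2-fluorophenyl group in the 2-fluorophenyl member, a pentafluorophenyl group in the pentafluorophenyl member. On the left-hand side of each reaction stand two molecules. One is the nitrile sulfide, identical in both members: a chain of C6, N4 and S9 with a hydrogen atom on C6, a triple bond C6-N4, a formal positive charge on N4 and a formal negative charge on S9. The other is an alkene with a double bond C1-C2, two methyl groups on C1, and a hydrogen atom and the aryl group on C2. On the right-hand side of each reaction stands a single molecule, a five-membered ring of three carbon atoms, one nitrogen atom and one sulfur atom, with no formal charges. The right-hand side has two bonds that the left-hand side lacks, C6-C1 and S9-C2, and these close the ring. C6-N4 drops to a double bond and C1-C2 drops to a single bond, so no pair of bonded atoms is parted. The aryl group sits directly on C2, an atom whose bonds change, on both sides; on the right-hand side C2 is the ring carbon bonded to S9 and C1. The fluorine atoms stand further off, on the aryl ring: one in the 2-fluorophenyl member, on a ring carbon next to the carbon bonded to C2, and five in the pentafluorophenyl member, on every ring carbon that has no bond to C2.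

Reactants and products keep their gas-phase structures, and the solvent model is applied to these in a single-point calculation; one definition serves both members: right-hand side less left-hand side, taken between the separate, relaxed molecules of the two sides; lower means more negative or less positive, and a lower member is named only where the two differ by more than 1.0 kcal/mol; neither the kind of energy nor the level changes: each number is an electronic reaction energy at B3LYP-D3(BJ)/def2-SVP. In the gas phase the reaction energy of the 2-fluorophenyl member is -44.1 kcal/mol and that of the pentafluorophenyl member -42.0 kcal/mol, so that the 2-fluorophenyl member lies 2.1 kcal/mol lower. For the reaction energy in a conductor-like polarizable continuum model of acetonitrile the calculation returns -41.3 kcal/mol for the 2-fluorophenyl member and -40.1 kcal/mol for the pentafluorophenyl member; the difference comes to 1.2 kcal/mol, and the lower value belongs to the 2-fluorophenyl member. Run the pentafluorophenyl member's reaction forwards and the 2-fluorophenyl member's backwards, on paper: the energy of that exchange is the pentafluorophenyl member's reaction energy less the 2-fluorophenyl member's. The step from the gas phase to the conductor-like model of acetonitrile changes the reaction energy of the 2-fluorophenyl member by +2.8 kcal/mol and that of the pentafluorophenyl member by +1.9 kcal/mol; the difference reads +2.1 kcal/mol in the gas phase and +1.2 kcal/mol in the conductor-like model of acetonitrile and so changes by 0.9 kcal/mol. For this class the count runs over 1,131 pairs, which draw on 621 reactions: 0.8 kcal/mol is the median size of a difference's change, 2.7 kcal/mol that of a reaction energy's shift; in eight pairs out of ten the change is 1.6 kcal/mol or less; for the 879 pairs that can be ranked in the gas phase, the ranking in the conductor-like model of acetonitrile is the same in 811, reversed in 2 and too close to call in 66; that count includes this pair. For a pair of the class that was not counted, estimate the difference in the conductor-like model of acetonitrile by the one in the gas phase; eight times out of ten the two lie within 1.6 kcal/mol; in 811 of the 879 ranked pairs the lower member stays the same; the 0.8 kcal/mol of a difference compares with 2.7 kcal/mol for a reaction energy on its own: at least double; the accuracy of the continuum model is not what these counts test. The rule, applied to this pair, misses by 0.9 kcal/mol, within the 1.6 kcal/mol allowed; the ranking is the same both times: the 2-fluorophenyl member lies lower in the gas phase and in the conductor-like model of acetonitrile.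

How often such an estimate holds was counted on some computed cases of the class; for further cases it may hold less often.

With the geometries unchanged, a better level, ωB97M-V/def2-TZVP, gives gas-phase reaction energies of -51.8 kcal/mol for the 2-fluorophenyl member and -49.0 kcal/mol for the pentafluorophenyl member.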